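`[N-:3]=[N+:6]=[O:9].CN(C)C(=O)[CH:4]=[CH2:8]>>CN(C)C(=O)[C@H:4]1[O:9][N:6]=[N:3][CH2:8]1`

`[N-:3]=[N+:6]=[O:9].CC(C)(C)[CH:4]=[CH2:8]>>CC(C)(C)[C@H:4]1[O:9][N:6]=[N:3][CH2:8]1`

As drawn, from left to right, either reaction is a 1,3-dipolar cycloaddition of nitrous oxide to an alkene.

One change separates the two drawings, and it sits on C4: the dimethylcarbamoyl member has a dimethylcarbamoyl group there, a carbonyl carbon carrying a nitrogen with two methyl groups, and the tert-butyl member has a tert-butyl group, a carbon carrying three methyl groups. Note the position: the group stands directly on a reacting atom, one that takes up a new bond. The partner is the same in both members: nitrous oxide, a chain N3, N6, O9, drawn with the formal negative charge on N3 and the formal positive charge on N6. The other molecule in each case is a terminal alkene, with C4 as its substituted end and C8 as its methylene end. Two bonds form: O9-C4 and N3-C8. Nothing breaks outright as drawn. C4-C8 drops to a single bond, and O9-N6 drops to a single bond. Each product is a ring of five atoms, running C4, O9, N6, N3, C8, with a double bond between the two nitrogens. The changed group stays on C4, outside the ring, and C4 is drawn as a stereocentre.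

The two barriers have the same kind of zero: the separated molecules; the geometries come from B3LYP-D3(BJ)/def2-SVP for both levels; at 1.0 kcal/mol or less a gap counts as too close to call; the numbers compared are electronic energies in the gas phase.

The dimethylcarbamoyl member's barrier stands at 25.8 kcal/mol and the tert-butyl member's at 27.1 kcal/mol at B3LYP/def2-SVP: the dimethylcarbamoyl member has the lower barrier, by 1.3 kcal/mol.

The dimethylcarbamoyl member comes to a barrier of 21.1 kcal/mol at B3LYP-D3(BJ)/def2-SVP, the tert-butyl member to one of 21.6 kcal/mol: the two lie 0.5 kcal/mol apart, too close to call.

With the change of level the dimethylcarbamoyl member's barrier moves by -4.7 kcal/mol and the tert-butyl member's by -5.5 kcal/mol; the tert-butyl member's barrier less the dimethylcarbamoyl member's makes a gap of +1.3 kcal/mol before the change and of +0.5 kcal/mol after, a move of 0.8 kcal/mol.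

Taking the counted pairs of the class together, 245 pairs of 216 reactions, the median size of a barrier's move is 5.6 kcal/mol, that of a gap's move 0.4 kcal/mol; 0.8 kcal/mol or less is the move of eight gaps in ten; of the 124 pairs whose gap is called at B3LYP/def2-SVP, the order at B3LYP-D3(BJ)/def2-SVP is the same in 110, the reverse in none and too close to call in 14; this pair is one of those counted.

Turning to a further pair of the class, carry the gap over from B3LYP/def2-SVP to B3LYP-D3(BJ)/def2-SVP unchanged and allow 0.8 kcal/mol, which covers eight cases of ten; a barrier by itself moves by 5.6 kcal/mol in the median, at least twice as far as a gap (0.4 kcal/mol); these numbers are on the change of level alone, not on how true either level is.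

Here the gap moves by 0.8 kcal/mol, which is within the allowance of 0.8 kcal/mol; the order of the two is called at B3LYP/def2-SVP and too close to call at B3LYP-D3(BJ)/def2-SVP.

How often such an estimate holds was counted on some computed cases of the class; for further cases it may hold less often.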